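Which end of `C#[N+][O-]` bonds to which carbon of `C=C(Br)C(=O)OC`?

Good question, and the drawn structures already take us some way, so let us start with what stands on each reacting atom. In `[CH:9]#[N+:1][O-:4]` the two ends that can bond are C9, which carries a single hydrogen, and O4, the terminal oxygen, with N1 between them. In `COC(=O)[C:7](Br)=[CH2:3]` the double bond runs between C3 and C7. C7 carries the bromine and the ester group, and C3 is a bare methylene with two hydrogens. So the alkene has one carbon with two substituents and one with none, and either end of the small molecule can reach either carbon.

That gives a fork with two paths. On the substituted carbon at oxygen path, C9-C3 forms and O4-C7 forms, and the product is `COC(=O)[C@@:7]1(Br)[CH2:3][CH:9]=[N:1][O:4]1`. On the substituted carbon at carbon path, C9-C7 forms and O4-C3 forms, and the product is `COC(=O)[C@:7]1(Br)[CH:9]=[N:1][O:4][CH2:3]1`. Each product is a five-membered ring holding C3, C7, C9, N1 and O4, with the bromine and the ester group on C7. In each, C3-C7 drops to a single bond and C9-N1 drops to a double bond.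

The forecaster reasoned that the ester and the bromine would pull density out of the double bond. The forecaster thought that the alkene's empty orbital would be concentrated on C3, and that the carbon end of the small molecule would seek it out. It reasoned that C7 would best stabilise a partial positive charge, a mistake since the ester disfavours such a charge there and makes C3 the electrophilic carbon, and from that premise it expected that the oxygen end would be steered to C7. The forecaster argued that a new bond from C9 to C7 would press the hydrogen end against the bromine and the ester. It judged that the smaller oxygen end would cost less at C7. The forecaster expected that the path joining O4 to C7 would have the lower barrier, and it guessed a size for the gap to the path forming C9-C7.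

For the energies that come next, barriers are counted from the separated molecules; unless something else is named they are given in electronic energy, in the gas phase, at ωB97M-V/def2-TZVP//B3LYP-D3(BJ)/def2-SVP. The blind forecast that the substituted carbon at oxygen path would have the lower barrier holds: the barrier in electronic energy above the separated molecules at ωB97M-V/def2-TZVP//B3LYP-D3(BJ)/def2-SVP in the gas phase on the substituted carbon at carbon path, 14.5 kcal/mol, is higher than that on the substituted carbon at oxygen path, 12.2 kcal/mol. As for the size of the gap, the blind forecast of 3.0 kcal/mol for the gap by which the substituted carbon at oxygen path would lie below the other, both barriers taken in electronic energy above the separated molecules at ωB97M-V/def2-TZVP//B3LYP-D3(BJ)/def2-SVP in the gas phase, came out 0.7 kcal/mol too large, which counts as a hit.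

Now follow each path to its saddle point. At both transition states the reacting atoms form a ring of five atoms, and in both the ester carbonyl group is s-cis to the reacting C3-C7 double bond. Bond orders are Wiberg bond orders in the IAO basis, at B3LYP-D3(BJ)/def2-SVP.

The saddle point of the substituted carbon at oxygen path shows lengths of 2.11 Å for C9-C3 and 2.52 Å for O4-C7 at the transition state of the substituted carbon at oxygen path. C9-C3 has covered 34% of the way to its product bond order, and O4-C7 has covered 15% of the way to its product bond order. C9-C3 is further along than O4-C7 at the transition state of the substituted carbon at oxygen path.

The other saddle point shows lengths of 2.20 Å for C9-C7 and 2.20 Å for O4-C3 at the transition state of the substituted carbon at carbon path. C9-C7 has covered 29% of the way to its product bond order, and O4-C3 has covered 31% of the way to its product bond order. At the transition state of the substituted carbon at carbon path, O4-C3 and C9-C7 are about equally far along. Across the pair, the transition state is early in both paths.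

Now set the two saddle points side by side on the energy scale. The barrier in electronic energy above the separated molecules at ωB97M-V/def2-TZVP//B3LYP-D3(BJ)/def2-SVP in the gas phase of the substituted carbon at carbon path lies 2.3 kcal/mol above that of the substituted carbon at oxygen path. The substituted carbon at oxygen path is favoured over the substituted carbon at carbon path, of the paths computed.

What about the two products? For the ring compounds themselves, the reaction energy in electronic energy between the separate, relaxed molecules of the two sides at ωB97M-V/def2-TZVP//B3LYP-D3(BJ)/def2-SVP in the gas phase on the substituted carbon at carbon path, -46.6 kcal/mol, is higher than that on the substituted carbon at oxygen path, -49.4 kcal/mol.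

Last, the method used for the geometries gives a second pair of barriers, and there the barrier in electronic energy above the separated molecules at B3LYP-D3(BJ)/def2-SVP in the gas phase on the substituted carbon at oxygen path, 6.9 kcal/mol, is lower than that on the substituted carbon at carbon path, 10.6 kcal/mol.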